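Which bonds have to be made and broken in the step `[CH:6]#[N+:9][NH-:3].CC[C:7](C)=[CH2:1]>>CC[C@:7]1(C)[CH:6]=[N:9][NH:3][CH2:1]1`?

The step drawn here, read from left to right, is a 1,3-dipolar cycloaddition of a nitrile imine to an alkene.

Two bonds have to be made: C6-C7 forms between the carbon end of the nitrile imine and the substituted carbon of the alkene, and N3-C1 forms between the nitrogen end of the nitrile imine and the methylene end of the alkene. No bond is lost outright: C7-C1 drops to a single bond, and C6-N9 drops to a double bond. The first molecule on the left is the parent nitrile imine, in which C6 bears one hydrogen, N9 carries the formal positive charge, and N3 carries the formal negative charge and one hydrogen. The second is a branched terminal alkene, with C1 as its methylene end and C7 bearing a methyl and an ethyl group. The right side is one uncharged molecule, a five-membered ring of three carbons and two nitrogens. C7 is drawn there as a stereocentre with no hydrogen on it.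

The class is one in which two molecules become one; both reaction energies are taken between the separate, relaxed molecules of the two sides, the reactant side's energy being taken off the product side's; the level is B3LYP-D3(BJ)/def2-SVP in the gas phase, for geometries and harmonic frequencies too. A correction of +6.1 kcal/mol leads from this step's reaction energy of -60.4 kcal/mol in electronic energy to -54.3 kcal/mol with zero-point energy. Joining two molecules into one turns part of their free motion into vibrations; each vibration holds zero-point energy even at absolute zero, and the product side carries more of that energy. Over 22,029 computed steps of every class in which two molecules become one (up to 28 non-hydrogen atoms), +4.5 kcal/mol is the median correction, and from +3.4 kcal/mol to +5.6 kcal/mol lie four in five; without a class to go by, the estimate is the electronic reaction energy plus 4.5 kcal/mol, give or take 1.1 kcal/mol. That margin comes from the classes counted, most of them cycloadditions, and holds less often outside them. +5.7 kcal/mol is the median correction of 324 counted steps of this one class; four in five of them lie from +4.5 kcal/mol to +6.3 kcal/mol; this step lies inside that range. The class's rule gives a further step's reaction energy with zero-point energy as its electronic reaction energy plus 5.7 kcal/mol, give or take 1.2 kcal/mol, that range's farthest reach from its median; the margins told here describe the correction's spread, not the reaction energy's accuracy. On this step, by the count of molecules alone, -60.4 kcal/mol plus 4.5 kcal/mol gives -55.9 kcal/mol, 1.6 kcal/mol from the computed -54.3 kcal/mol: outside the count's margin of 1.1 kcal/mol. Worked with the class's median, -60.4 kcal/mol plus 5.7 kcal/mol comes to -54.7 kcal/mol, 0.4 kcal/mol from the computed -54.3 kcal/mol, inside the class's margin of 1.2 kcal/mol; the nearer estimate is the class's.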